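`C/[CH:3]=[CH:4]/[CH:9]=[CH:6]/Cl.c1coc(C[CH:7]=[O:2])n1`

Two bonds have to be made here, C3-C7 and C6-O2, in the reaction `C/[CH:3]=[CH:4]/[CH:9]=[CH:6]/Cl.c1coc(C[CH:7]=[O:2])n1>>C[C@@H:3]1[CH:4]=[CH:9][C@H:6](Cl)[O:2][C@H:7]1Cc1ncco1`. Nothing has to break outright: C7-O2 drops to a single bond, C3-C4 and C9-C6 drop to single bonds, and C4-C9 rises to a double bond. The product is a six-membered ring of C3, C4, C9, C6, O2 and C7, with the methyl group on C3 and the chlorine on C6. At the saddle point the reacting atoms form a ring of six atoms, and the transition state is exo. As drawn, from left to right, this step is a hetero-Diels-Alder reaction of a diene with a heterodienophile.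

What has to be known before anyone quotes a barrier for this step? Which kind of energy, counted from which zero, at which level, in which medium? Unless something else is named, an energy here is an electronic energy at ωB97M-V/def2-TZVP on geometries from B3LYP-D3(BJ)/def2-SVP in the gas phase and a barrier is counted from the separated molecules. On those terms the saddle point carries a 23.3 kcal/mol barrier above the separated molecules, in electronic energy at ωB97M-V/def2-TZVP//B3LYP-D3(BJ)/def2-SVP in the gas phase.

That bare electronic figure treats the molecules as motionless, so what happens once they vibrate? Zero-point energy is the vibrational energy that a molecule keeps even in its lowest vibrational state. Counting it, the step has a 25.7 kcal/mol barrier above the separated molecules, in electronic energy with zero-point energy at ωB97M-V/def2-TZVP//B3LYP-D3(BJ)/def2-SVP in the gas phase. What about the thermal terms? Next comes a 24.6 kcal/mol barrier above the separated molecules, in enthalpy at ωB97M-V/def2-TZVP//B3LYP-D3(BJ)/def2-SVP in the gas phase. And what does a sceptic find on passing to free energy? The calculation arrives at a 39.7 kcal/mol barrier above the separated molecules, in free energy (harmonic, 1 atm) at ωB97M-V/def2-TZVP//B3LYP-D3(BJ)/def2-SVP in the gas phase. Can the low modes be left harmonic? Their separate treatment gives a 40.4 kcal/mol barrier above the separated molecules, in free energy (low modes after Grimme, 1 atm) at ωB97M-V/def2-TZVP//B3LYP-D3(BJ)/def2-SVP in the gas phase. The standard state still has to be checked, and for the other one there are a 37.8 kcal/mol barrier above the separated molecules, in free energy (harmonic, 1 M) at ωB97M-V/def2-TZVP//B3LYP-D3(BJ)/def2-SVP in the gas phase and a 38.5 kcal/mol barrier above the separated molecules, in free energy (low modes after Grimme, 1 M) at ωB97M-V/def2-TZVP//B3LYP-D3(BJ)/def2-SVP in the gas phase.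

How firm is the electronic number itself when only the method changes? Level after level on the same structures (the saddle point and the minima on both sides, from B3LYP-D3(BJ)/def2-SVP), the barrier in electronic energy above the separated molecules in the gas phase reads 17.1 kcal/mol at B3LYP-D3(BJ)/def2-SVP, 20.1 kcal/mol at M06-2X/6-31G(d), 24.1 kcal/mol at M06-2X/def2-TZVP and 23.3 kcal/mol at ωB97M-V/def2-TZVP. What does each change amount to against the level of the geometries? Set against B3LYP-D3(BJ)/def2-SVP, M06-2X/6-31G(d)//B3LYP-D3(BJ)/def2-SVP raises the barrier, counted from the separated molecules, by 3.0 kcal/mol; both barriers are in electronic energy in the gas phase. Set against B3LYP-D3(BJ)/def2-SVP, M06-2X/def2-TZVP//B3LYP-D3(BJ)/def2-SVP raises the barrier, counted from the separated molecules, by 7.0 kcal/mol; both barriers are in electronic energy in the gas phase.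

Every figure so far belongs to isolated molecules, so what does a surrounding medium do? The barrier, counted from the separated molecules, rises by 1.9 kcal/mol on the way from the gas phase into a conductor-like polarizable continuum model of toluene, at B3LYP-D3(BJ)/def2-SVP, in electronic energy, and the barrier, counted from the separated molecules, rises by 2.0 kcal/mol on the way from the gas phase into the SMD (solvation model based on density) continuum model of toluene, at B3LYP-D3(BJ)/def2-SVP, in electronic energy. The barrier, counted from the separated molecules, rises by 3.4 kcal/mol on the way from the gas phase into a conductor-like polarizable continuum model of acetonitrile, at B3LYP-D3(BJ)/def2-SVP, in electronic energy, and the barrier, counted from the separated molecules, rises by 3.6 kcal/mol on the way from the gas phase into the SMD (solvation model based on density) continuum model of acetonitrile, at B3LYP-D3(BJ)/def2-SVP, in electronic energy.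

Where does the step lead once the saddle point is passed? The step ends with a reaction energy that comes to -27.2 kcal/mol between the minima at the two ends of the path, in electronic energy at B3LYP-D3(BJ)/def2-SVP in the gas phase. The same path shows a reaction energy that comes to -30.4 kcal/mol between the minima at the two ends of the path, in electronic energy at ωB97M-V/def2-TZVP//B3LYP-D3(BJ)/def2-SVP in the gas phase.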